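`CCOC(=O)c1c([CH:3]=[O:5])c(C)n(-c2ccccc2)c1C.[IrH+:4]<-1<-2<-3<-45(<-[cH]6[cH]4[cH]3[cH-]1[cH]26)<-[NH2:7]CC[N:1]5S(=O)(=O)c1ccc(cc1)C`

Next to the metal we see hydride H4 and the amine nitrogen N7, which holds H7, and beside this iridium hydride lies a pyrrole aldehyde with its carbonyl carbon C3 and oxygen O5: `CCOC(=O)c1c([CH:3]=[O:5])c(C)n(-c2ccccc2)c1C.[IrH+:4]<-1<-2<-3<-45(<-[cH]6[cH]4[cH]3[cH-]1[cH]26)<-[NH2:7]CC[N:1]5S(=O)(=O)c1ccc(cc1)C>>CCOC(=O)c1c([CH2:3][OH:5])c(C)n(-c2ccccc2)c1C.[Ir+:4]<-1<-2<-3<-45(<-[cH]6[cH]1[cH]2[cH-]4[cH]36)[NH:7]CC[N:1]5S(=O)(c1ccc(C)cc1)=O`. OrbMol v2 (a neural network potential) provided the energies and geometries. In the starting complex Ir4 carries cyclopentadienyl and a tosylated ethylenediamine, and the whole is neutral, as the charges drawn on the metal and on its ring cancel. Arrows in the drawing mark atoms through which ligands lend electrons to the metal, and arrows from neighbouring carbons stand for one side-on hold. An ethylene bridge links N1 to N7, and both nitrogens sit on Ir4. On the pyrrole ring we read a phenyl group on the ring nitrogen, methyl groups on the carbons either side of that nitrogen, an ethyl ester, and the formyl group that holds C3. What happens here is a transfer of two hydrogens, one from iridium and one from nitrogen, to a carbonyl group. By the drawing, C3-H4 and O5-H7 form while Ir4-H4 and N7-H7 break. The product side shows a hydroxymethyl group on the pyrrole ring and an iridium amide whose N7 keeps an unnamed hydrogen.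

The drawing leaves several things open, and we put them on the board as questions. Do the partners lie apart or together at the ends of the step? How does the aromatic ring on C3 sit toward the ring ligand of Ir4? How far has each hydrogen travelled at the saddle point, and along what angles? At the start and at the end the two drawn molecules make up one complex, and in the arrangement computed, the aromatic ring on C3 points away from the ring ligand of Ir4.

Now we take the shape point by point, starting with the bonds that break. Ir4-H4 is 1.59 Å at the outset and 1.85 Å at the top, and N7-H7 runs from 1.02 Å at the outset to 1.22 Å at the top. At the saddle point the hydride lies nearer to carbon than to the metal but still bridges both, and the proton is on the move. The angle Ir4-H4-C3 measures 146° at the top, and the angle N7-H7-O5 is 163° at the top. No length is given for O5-H7 at the saddle point, where the method is less certain. Next we follow the bonds that form. C3-H4 runs from 1.25 Å at the top to 1.09 Å at the finish, and at the finish O5-H7 measures 0.97 Å. The carbonyl group and the metal's nitrogens complete the picture. O5-C3 passes from 1.22 Å at the outset to 1.33 Å at the top and to 1.42 Å at the finish. Ir4-N7 is 2.13 Å at the outset, 2.08 Å at the top and 1.93 Å at the finish, and Ir4-N1 runs from 2.08 Å at the outset to 2.06 Å at the top and to 2.02 Å at the finish.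

We turn to the energies. OrbMol v2 imitates ωB97M-V/def2-TZVPD; a small network taught at that level on similar steps corrected its electronic energies. The electronic energies contain no zero-point energy, and a hydrogen moves in this step. Barriers count from the starting minimum, in gas-phase electronic energy. On the board we write a barrier of 25.0 kcal/mol. The start is one located arrangement of the partners, in one conformer, which need not be the lowest. The second minimum sits 9.7 kcal/mol above the first, which leaves 15.3 kcal/mol for the reverse step. The remaining steps of the cycle were not calculated.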